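In the reaction `CC[C@H]1[C@H](C)[C@@H:3]2[CH:7]=[CH:2][C@H:9]1[C:8](=O)[O:6]2>>O=[C:8]=[O:6].CC[C@H]1[C@H](C)[CH:3]=[CH:7][CH:2]=[CH:9]1`, C3 bears the ring oxygen O6 and stands next to the carbon with the methyl group, while C9 bears the carbonyl carbon C8 and stands next to the carbon with the ethyl group. The double bond C2-C7 joins C3 to C9. As drawn, C3-O6 and C9-C8 break, O6-C8 rises to a double bond, C2-C7 drops to a single bond, and C9-C2 and C7-C3 rise to double bonds. As drawn, from left to right, this step is a retro-Diels-Alder loss of carbon dioxide from the bicyclic adduct of a 2-pyrone and an alkene.

From these structures the forecaster reasoned that a lactone opened at one end only would be a high-energy zwitterion or diradical. It concluded that no intermediate should form and that the path should run in one stage through a single transition state. The forecaster judged C3-O6 to be a polarized ester bond that would stretch readily. The forecaster thought C9-C8 stronger and less polar, and it reasoned that this bond should need conjugation at C9 to develop and should break later. The forecaster expected a barrier tied to the stretching of two single bonds, which would have to lengthen before the system gave much energy back. The forecaster assumed a reaction exothermic but not overwhelmingly so, and it concluded that both bonds should be stretched at a central transition state.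

Here the level is B3LYP-D3(BJ)/def2-SVP in the gas phase, energies are told in electronic energy and a barrier is measured from the minimum at the reactant end of the path, save where something else is named. Bond orders are Wiberg bond orders in the IAO basis. The bonds to watch are C3-O6 and C9-C8: 4% into the stretch of the path in which the bonds change, the electronic energy at B3LYP-D3(BJ)/def2-SVP in the gas phase stands at 10.1 kcal/mol above the minimum at the reactant end of the path; C9-C8 is 1.53 Å long (bond order 0.92), C3-O6 is 1.66 Å long (0.79). In what order do C3-O6 and C9-C8 change? The blind forecast that C3-O6 would change before C9-C8 along the path holds: along the path C9-C8 lags behind C3-O6. C3-O6 is half changed at 38% of the stretch of the path in which the bonds change, and C9-C8 is half changed at 59% of that stretch.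

Where on the path does the transition state lie? The transition state comes at 52% of that stretch. At the transition state, C9-C8 is less advanced than C3-O6. The blind forecast that the transition state would be central holds: judged by how far the bond changes have come at the transition state, 55% on average (under 40% early, over 60% late), the transition state is central; the per cent of the stretch says where it lies on the way, which is another measure. For the shape of the path, the blind forecast that the path would run in one stage holds: along the path the bonds change in one stage.

How high is the transition state? The calculation gives a 38.8 kcal/mol barrier above the minimum at the reactant end of the path, in electronic energy at ωB97M-V/def2-TZVP//B3LYP-D3(BJ)/def2-SVP in the gas phase. Beside it stands a 32.1 kcal/mol barrier above the minimum at the reactant end of the path, in electronic energy at B3LYP-D3(BJ)/def2-SVP in the gas phase. The blind forecast of 31.0 kcal/mol for the barrier in electronic energy above the minimum at the reactant end of the path at B3LYP-D3(BJ)/def2-SVP in the gas phase turned out 1.1 kcal/mol too low, which counts as a hit.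

Then C3-O6 and C9-C8 come up again: 76% into the stretch of the path in which the bonds change, the electronic energy at B3LYP-D3(BJ)/def2-SVP in the gas phase stands at 24.2 kcal/mol above the minimum at the reactant end of the path; C9-C8 is 2.10 Å long (bond order 0.24), C3-O6 is 2.37 Å long (0.07). From the point at 76% of that stretch the energy has 29.1 kcal/mol yet to fall to the minimum at the product end of the path. The step has a reaction energy that comes to -4.9 kcal/mol between the minima at the two ends of the path, in electronic energy at B3LYP-D3(BJ)/def2-SVP in the gas phase.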